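Bonds to make and break, read off `C[Si](C)(C)Oc1cccc[c:1]1[C:7](=O)[N:2]=[N+:4]=[N-:3]>>C[Si](C)(C)Oc1cccc[c:1]1[N:2]=[C:7]=O.[N:4]#[N:3]`: C1-N2 forms, C1-C7 breaks, N2-N4 breaks. As drawn, from left to right, this step is a Curtius rearrangement.

Going through it atom by atom, for later. The reactant `C[Si](C)(C)Oc1ccccc1C(=O)N=[N+]=[N-]` is an acyl azide. The products are `C[Si](C)(C)Oc1ccccc1N=C=O`, an aryl isocyanate, and `N#N`, dinitrogen. One molecule goes in and two come out.

C7 is the carbonyl carbon: in the reactant it carries C1, N2 and a doubly bonded oxygen. N2 is the azide nitrogen bonded to C7. The azide chain runs from N2 through N4, with a formal plus charge, to N3, with a formal minus charge. C7, N2, N4 and N3 carry no hydrogen.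

C1 is a carbon of the benzene ring, and it bears the acyl azide group. One of its two ring neighbours bears a hydrogen. The other bears the oxygen of a trimethylsilyl ether, so the silyloxy group stands ortho to the acyl azide, right next to the reacting carbon C1. That oxygen links the ring to a silicon with three methyl groups. Every bond of this group is the same on both sides of the arrow, and the ring stays a benzene ring.

Now the bookkeeping. C1 changes partner: its bond to C7 is lost, and a new bond joins it to N2. N2 has two neighbours on both sides of the arrow: C7 and N4 in the azide, C7 and C1 in the isocyanate. C7-N2, a single bond as drawn in the azide, rises to a double bond. C7 ends with two neighbours, N2 and its oxygen, as the central carbon of the isocyanate group. N4-N3 is drawn double in the azide and triple in dinitrogen, and N4 and N3 leave as that molecule. Both products are drawn with no formal charges.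

That leaves three bonds to track along the path from the acyl azide to the isocyanate: C1-N2, C1-C7 and N2-N4.

Counted from the minimum at the reactant end of the path, the energies are electronic, at B3LYP-D3(BJ)/def2-SVP in the gas phase; how far a bond has come is measured by the share made of its change in Wiberg bond order from end to end of the path. This step's barrier is 38.1 kcal/mol and its reaction energy -50.9 kcal/mol. The saddle point in numbers: C1-N2 2.12 Å (bond order 0.19), C1-C7 1.54 Å (bond order 0.82) and N2-N4 1.73 Å (bond order 0.55). On the mean the three forming and breaking bonds have come 33% of their way at the saddle point; the 165 steps of its class computed alike show a median of 35%, eight of ten between 33% and 36%: this step lies at the lower edge of that span, within a point of its end. Of these steps the half with a reaction energy of -47.7 kcal/mol or under has its saddle points at a median of 35%, the other half at 35%: within a point of each other: in this class the two halves do not part; this step is of the more downhill half. Beside two other classes computed alike, from the most downhill on, each with its median reaction energy and the median of how far the bonds have come at its saddle points: this step's class, 165 steps: -47.7 kcal/mol, 35%; a 1,3-dipolar cycloaddition of a nitrone to an alkene, 415 steps: -20.9 kcal/mol, 39%; a loss of dihydrogen from a cyclohexa-1,4-diene to an arene, 45 steps: -3.4 kcal/mol, 47%. In this step's class the bonds have come within 2 points of the class's median in eight of ten or more of the steps: so much to allow for on a next step of the class. On the same geometries the more reliable ωB97M-V/def2-TZVP gives this step a barrier of 30.0 kcal/mol and a reaction energy of -59.0 kcal/mol. At ωB97M-V/def2-TZVP the median reaction energy for this step's class would be about -56 kcal/mol in place of -47.7 kcal/mol.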